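`C[C:1](=[O:8])[CH:4]=[C:6]=[O:5].Brc1ccc([C:10]#[CH:9])cc1>>C[c:1]1[o:8][cH:9][c:10](-c2ccc(Br)cc2)[c:6](=[O:5])[cH:4]1`

`C[C:1](=[O:8])[CH:4]=[C:6]=[O:5].C[Si](C)(C)[C:10]#[CH:9]>>C[Si](C)(C)[c:10]1[c:6](=[O:5])[cH:4][c:1](C)[o:8][cH:9]1`

One class holds both reactions shown: taken from left to right as drawn, either one is a [4+2] cycloaddition of an alpha-oxoketene with an alkyne to a 4H-pyran-4-one.

The single change between the two structures is the group on C10: a 4-bromophenyl ring in the 4-bromophenyl member, a trimethylsilyl group in the trimethylsilyl member. On the left-hand side of each reaction stand two separate molecules. One is identical in both members, an open chain in which C1 bears a methyl group and the doubly bonded O8, C4 links C1 to C6, and C6 bears O5. The other is a terminal alkyne, with hydrogen on C9 and the varied group on C10. On the right-hand side stands one molecule with a six-membered ring, made up of O8, C1, C4, C6, C10 and C9, with O5 outside the ring on C6. In both members two bonds form that the left-hand side does not have: O8-C9 and C6-C10. No connection between two atoms is gone; what is gone is multiple bonding. O8-C1 drops to a single bond, C4-C6 drops to a single bond, and C9-C10, a triple bond on the left, is a double bond on the right. C1-C4 rises to a double bond. The varied group sits on C10 on both sides, directly on an atom whose bonds change: C10 is an end of the new bond C6-C10 and of C9-C10.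

The level B3LYP-D3(BJ)/def2-SVP and electronic energy are common to the four reaction energies; the structures of reactants and products were optimised once, in the gas phase, and both media use them; a difference of 1.0 kcal/mol or less is too close to call; above that, the lower reaction energy is the more negative or less positive one; for both members the reaction energy is taken between the separate, relaxed molecules of the two sides, right-hand side less left-hand side.

The 4-bromophenyl member has a reaction energy of -62.3 kcal/mol in the gas phase, the trimethylsilyl member one of -60.9 kcal/mol, so that the 4-bromophenyl member lies 1.4 kcal/mol lower.

In a conductor-like polarizable continuum model of toluene, -61.6 kcal/mol is computed as the reaction energy of the 4-bromophenyl member, -59.7 kcal/mol as that of the trimethylsilyl member; the two differ by 1.9 kcal/mol, with the 4-bromophenyl member the lower.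

The difference, the trimethylsilyl member's reaction energy less the 4-bromophenyl member's, is what a formal exchange would cost or give: the trimethylsilyl member's reaction forwards together with the 4-bromophenyl member's backwards.

From the gas phase to the conductor-like model of toluene, +0.7 kcal/mol is the shift of the 4-bromophenyl member's reaction energy and +1.2 kcal/mol that of the trimethylsilyl member's; the difference was +1.4 kcal/mol and becomes +1.9 kcal/mol: a change of 0.5 kcal/mol.

In this class, where 333 pairs of 229 reactions are counted, 0.2 kcal/mol is the median size of a difference's change, 0.6 kcal/mol that of a reaction energy's shift; in eight pairs out of ten the change is 0.5 kcal/mol or less; ranking is possible in the gas phase for 217 pairs: in the conductor-like model of toluene the ranking comes out the same in 207, opposite in none, too close to call in 10; that count includes this pair.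

Looking ahead to the next pair of this class, the difference in the gas phase is kept as the estimate in the conductor-like model of toluene, with 0.5 kcal/mol either way covering eight cases out of ten; the lower member stays the lower in 207 of 217 pairs that can be ranked; single reaction energies are shifted at least twice as much, 0.6 kcal/mol against 0.2 kcal/mol in the median; agreement between the two settings is counted; the accuracy of the continuum model is a separate matter.

The rule, applied to this pair, misses by 0.5 kcal/mol, within the 0.5 kcal/mol allowed; the ranking is the same both times: the 4-bromophenyl member lies lower in the gas phase and in the conductor-like model of toluene.

How often such an estimate holds was counted on some computed cases of the class; for further cases it may hold less often.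

With the geometries unchanged, a better level, ωB97M-V/def2-TZVP, gives gas-phase reaction energies of -55.6 kcal/mol for the 4-bromophenyl member and -52.7 kcal/mol for the trimethylsilyl member.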